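In `COC[NH2+:3][BH3-:5].C/[N:9]=[CH:2]/c1ccoc1>>COC[NH:3][BH2:5].C[NH:9][CH2:2]c1ccoc1`, the bonds H3-N9 and H5-C2 have to be made, and H3-N3 and B5-H5 have to be broken. As drawn, from left to right, this step is a transfer of two hydrogens from an amine borane to an imine. The amine borane carries a formal positive charge on N3 and a formal negative charge on B5, and these two atoms are directly bonded. Besides B5, N3 bears H3, one further hydrogen and a methoxymethyl group, attached through its methylene carbon. Besides N3, B5 bears H5 and two further hydrogens. H3 and H5 stand on neighbouring atoms of the amine borane. The imine is neutral, with C2-N9 drawn as a double bond. N9 bears a methyl group. C2 bears one hydrogen and a five-membered furan ring, attached through a ring carbon that has no bond to the ring oxygen. In the products, C2-N9 drops to a single bond and the formal charges on N3 and B5 are gone: N9 is now a secondary amine nitrogen bearing the former H3, C2 is a methylene carbon bearing the former H5, N3 has one hydrogen and B5 has two. Geometries from B3LYP-D3(BJ)/def2-SVP; on them electronic energies in the gas phase, barriers from the separated molecules. Between B3LYP-D3(BJ)/def2-SVP and B3LYP-D3(BJ)/def2-TZVP this step's barrier moves by +4.7 kcal/mol: from 8.0 kcal/mol to 12.7 kcal/mol. Among the 122 steps of its class computed alike the median move is +4.6 kcal/mol; between +4.1 kcal/mol and +5.8 kcal/mol lie eight of ten: this step lies inside that span. For a next step of this class computed alike, add the class's median to its barrier at B3LYP-D3(BJ)/def2-SVP and allow 1.2 kcal/mol either way for the barrier at B3LYP-D3(BJ)/def2-TZVP: eight of ten or more of the counted steps lay inside. With no median added, this step's two barriers, 8.0 kcal/mol and 12.7 kcal/mol, are 4.7 kcal/mol apart; the sum with the median is 12.6 kcal/mol, 0.1 kcal/mol the distance left: within the allowance. None of the 122 steps counted is this step.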